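`O=[C:1]=[CH:5]F.COC(OC)[CH:8]=[O:9]>>COC(OC)[C@@H:8]1[C@@H:5](F)[C:1](=O)[O:9]1`

`O=[C:1]=[CH:5]Cl.COC(OC)[CH:8]=[O:9]>>COC(OC)[C@H:8]1[C@H:5](Cl)[C:1](=O)[O:9]1`

The pair shown is made of two reactions of a single class: from left to right as drawn, a [2+2] cycloaddition of a ketene with a carbonyl compound to a beta-lactone each time.

Single change between the two drawings: the fluoro member has fluorine on C5 where the chloro member has chlorine. The rest of the drawing is common to both, except that the two lactones are drawn, halogen aside, as mirror images; the hand is arbitrary, as each reaction gives both enantiomers. Left-hand side: two molecules. One is a ketene, with C1 double-bonded to its oxygen and to C5; C5 carries one hydrogen and the halogen. The other is dimethoxyacetaldehyde: C8 is the aldehyde carbon, O9 is its oxygen, and C8 also carries a carbon bearing two methoxy groups. Right-hand side: one molecule, with a four-membered ring made of C1, C5, C8 and O9. In the ring, C5 stands between C1 and C8, and O9 stands between C8 and C1. Two bonds are new on this side: C5-C8 and C1-O9. Two double bonds of the left-hand side are gone as double bonds: C5-C1 drops to a single bond, and C8-O9 drops to a single bond. Now the halogen. On the left-hand side it sits directly on C5, an atom whose bonds change, at the end of the ketene's carbon-carbon double bond. On the right-hand side it sits on that same atom, now a ring carbon bonded to both C1 and C8.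

The four numbers rest on the structures optimised at B3LYP-D3(BJ)/def2-SVP, on which the harmonic frequencies are computed at the same level; either member's reaction energy is a difference between the separate, relaxed molecules of the two sides: right-hand side less left-hand side; the four reaction energies are computed at B3LYP-D3(BJ)/def2-SVP for the gas phase; a difference of 1.0 kcal/mol or less is too close to call; above that, the lower reaction energy is the more negative or less positive one; in the free energies the temperature is 298.15 K and each molecule is an ideal gas at 1 atm; both reactions join two molecules into one; the entropy lost with the free motion of two molecules enters only the free energy, with a plus sign.

The reaction energies in electronic energy are -48.6 kcal/mol (the fluoro member) and -43.0 kcal/mol (the chloro member): a difference of 5.6 kcal/mol, and the fluoro member lies lower.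

For the reaction energy in free energy the calculation returns -30.5 kcal/mol for the fluoro member and -24.3 kcal/mol for the chloro member; the fluoro member's reaction energy is the lower of the two, by 6.2 kcal/mol.

The chloro member's reaction energy less the fluoro member's equals the energy of an exchange on paper, in which the chloro member's reaction runs forwards and the fluoro member's backwards.

The fluoro member's reaction energy shifts by +18.1 kcal/mol between electronic energy and free energy; the chloro member's shifts by +18.7 kcal/mol; the difference was +5.6 kcal/mol and becomes +6.2 kcal/mol: a change of 0.6 kcal/mol.

For this class the count runs over 461 pairs, which draw on 357 reactions: this change of the kind of energy shifts a reaction energy by 18.1 kcal/mol and the difference within a pair by 0.3 kcal/mol, median sizes; in eight pairs out of ten the difference changes by at most 0.7 kcal/mol; 393 pairs can be ranked in electronic energy, and in free energy the ranking is unchanged in 378, reversed in none and lost, as too close, in 15; this pair was itself counted.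

Given a further pair from this class, the difference in electronic energy is kept as the estimate in free energy, with 0.7 kcal/mol either way covering eight cases out of ten; of the 393 ranked pairs the ranking survives in 378; single reaction energies are shifted at least twice as much, 18.1 kcal/mol against 0.3 kcal/mol in the median; whether the harmonic treatment is right in itself, these counts do not say.

Held against that rule, this pair's difference changes by 0.6 kcal/mol, within the rule's 0.7 kcal/mol; the fluoro member stays the lower member, in electronic energy and in free energy.

How often such an estimate holds was counted on some computed cases of the class; for further cases it may hold less often.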